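Which bonds have to be made and broken to turn the left-hand structure into the right-hand one in `C/[N:5]=[C:1](\C1CCC1)[O:3][C:2](C)=O>>C[N:5]([C:1](C1CCC1)=[O:3])[C:2](C)=O`?

The step drawn here, read from left to right, is a Mumm rearrangement.

N5-C2 has to be made and O3-C2 has to be broken. One neutral molecule enters the step and one leaves it, with the same atoms on both sides, so reactant and product are isomers. In `C/[N:5]=[C:1](/[O:3][C:2](C)=O)C1CCC1`, C1 has three partners: a double bond to N5, a single bond to O3 and a cyclobutyl group, a saturated ring of four carbons joined to C1 through one of its ring atoms. N5 carries a methyl group beside its double bond to C1, and as drawn it has no bond to C2. O3 links C1 to C2, and C2 is the carbon of an acetyl group: it carries a methyl group and a doubly bonded oxygen atom that has no label. The reacting atoms thus form a chain of N5, C1, O3 and C2, and the new bond N5-C2 joins the two ends of that chain. C1-O3 rises to a double bond and C1-N5 drops to a single bond. The product `C[C:2](=O)[N:5](C)[C:1](=[O:3])C1CCC1` is an imide: N5 now bears the methyl group, C1 and C2 through single bonds, C1 is a carbonyl carbon that keeps its cyclobutyl group, and C2 keeps its methyl group and its carbonyl oxygen.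

Both barriers are electronic energies in the gas phase, counted from the reactant at its lowest located minimum, on geometries from B3LYP-D3(BJ)/def2-SVP. 20.9 kcal/mol at M06-2X/def2-TZVP, 18.6 kcal/mol at ωB97M-V/def2-TZVP: this step's barrier moves by -2.3 kcal/mol between the two. Of its class 96 steps are computed alike: for them that move has a median of -2.5 kcal/mol, and eight of ten lie between -2.9 kcal/mol and -2.1 kcal/mol: this step lies inside that span. What to allow for on a next step of this class computed alike: 0.4 kcal/mol around the barrier at M06-2X/def2-TZVP with the class's median added, as in eight of ten or more of these steps. This step's own sum, 18.4 kcal/mol, misses its barrier at ωB97M-V/def2-TZVP by 0.2 kcal/mol: within the allowance; taken as it is, the barrier at M06-2X/def2-TZVP misses that at ωB97M-V/def2-TZVP by 2.3 kcal/mol; this step is one of the 96 steps counted.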